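In `C/[N:6]=[N+:8](\C)[N-:1]c1cc(F)cc(F)c1.Br[C:7]#[CH:2]>>C[N:6]1[N:8](C)[N:1](c2cc(F)cc(F)c2)[C:7](Br)=[CH:2]1` the bonds to be made are N6-C2 and N1-C7, and no bond is broken outright. The step drawn here, read from left to right, is a 1,3-dipolar cycloaddition of an azimine to an alkyne.

The azimine `C/[N:6]=[N+:8](\C)[N-:1]c1cc(F)cc(F)c1` is a chain of three nitrogens. N6, at one end, bears a methyl group and is drawn with a double bond to the central N8. N8 bears a second methyl group and the formal positive charge. N1, at the other end, bears the formal negative charge and an aryl ring, a phenyl group with a fluorine at each of its two meta positions. Both fluorines stand on that ring, apart from the reacting atoms.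

The alkyne `[CH:2]#[C:7]Br` has two carbons joined by a triple bond and carries no formal charge. C7 bears the bromine and C2 bears a hydrogen. The two ends of the alkyne differ, and the drawing pairs them with the two ends of the nitrogen chain in one particular way: N6 goes to C2, the carbon with the hydrogen, and N1 goes to C7, the carbon with the bromine. As those two bonds form, N6-N8 drops to a single bond and C2-C7 drops to a double bond.

New in `C[N:6]1[CH:2]=[C:7](Br)[N:1](c2cc(F)cc(F)c2)[N:8]1C` is a five-membered ring of three nitrogens and two carbons, with no formal charges left on it. In that ring N6 and N8 each bear a methyl group, N1 bears the aryl ring, C7 bears the bromine and C2 bears the hydrogen.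

Counted from the separated molecules: electronic energies, gas phase, geometries from B3LYP-D3(BJ)/def2-SVP throughout. At B3LYP-D3(BJ)/def2-SVP this step's barrier is 10.9 kcal/mol, at B3LYP-D3(BJ)/def2-TZVP 14.5 kcal/mol: a move by +3.6 kcal/mol. In its class, 255 steps computed alike, the same change comes to +5.2 kcal/mol in the median and to between +3.7 kcal/mol and +6.3 kcal/mol in eight of ten: this step lies under the lower end of that span. What to allow for on a next step of this class computed alike: 1.5 kcal/mol around the barrier at B3LYP-D3(BJ)/def2-SVP with the class's median added, as in eight of ten or more of these steps. On this step itself 10.9 kcal/mol with the median added gives 16.1 kcal/mol, 1.6 kcal/mol from the 14.5 kcal/mol at B3LYP-D3(BJ)/def2-TZVP: outside that allowance.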